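What is meant by "the barrier" of the step below, and which numbers can stand for it?

In `CC[C:5]#[N+:7][S-:9].C1CC[C:6](=[O:8])C1>>CC[C:5]1=[N:7][S:9][O:8][C:6]12CCCC2`, C5 carries an ethyl group and is triply bonded to N7, which bears a formal positive charge. N7 is bonded to S9, which bears a formal negative charge. C6 is the carbonyl carbon of a five-membered carbocycle, with two ring methylene groups on it, and O8 is its oxygen. The new bonds are C5-C6 and S9-O8. C6-O8 drops to a single bond, and C5-N7 is drawn triple on the left and double on the right. The product is a spiro compound: a five-membered ring holding carbon, nitrogen, sulfur, oxygen and carbon shares one carbon atom with a cyclopentane ring.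

The step drawn here, read from left to right, is a 1,3-dipolar cycloaddition of a nitrile sulfide to a carbonyl group. This way round is one of two ways in which these two partners could add; calculation alone does not settle which way such partners take in an experiment.

How high is the saddle point? How does that number move with the kind of energy, and how does it move with the level of theory? Where does the step end?

Unless something else is named, an energy here is an electronic energy at ωB97M-V/def2-TZVP on geometries from B3LYP-D3(BJ)/def2-SVP in the gas phase and a barrier is counted from the separated molecules. The saddle point of this step has a barrier that comes to 24.8 kcal/mol in electronic energy above the separated molecules at ωB97M-V/def2-TZVP//B3LYP-D3(BJ)/def2-SVP in the gas phase.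

The zero-point energy is the next term, and with it the step has a barrier that comes to 26.0 kcal/mol in electronic energy with zero-point energy above the separated molecules at ωB97M-V/def2-TZVP//B3LYP-D3(BJ)/def2-SVP in the gas phase. Enthalpy then gives a barrier that comes to 25.3 kcal/mol in enthalpy above the separated molecules at ωB97M-V/def2-TZVP//B3LYP-D3(BJ)/def2-SVP in the gas phase. The barrier, counted from the separated molecules, moves by 0.5 kcal/mol when enthalpy takes the place of electronic energy at B3LYP-D3(BJ)/def2-SVP in the gas phase: the two values count as about the same.

The free energy of activation is the free energy of the saddle point minus that of the separated reactants, each taken in a chosen standard state. The harmonic treatment yields a barrier that comes to 38.8 kcal/mol in free energy (harmonic, 1 atm) above the separated molecules at ωB97M-V/def2-TZVP//B3LYP-D3(BJ)/def2-SVP in the gas phase. The barrier, counted from the separated molecules, rises by 14.0 kcal/mol when free energy (harmonic, 1 atm) takes the place of electronic energy at B3LYP-D3(BJ)/def2-SVP in the gas phase. A separate treatment of the low modes yields a barrier that comes to 39.3 kcal/mol in free energy (low modes after Grimme, 1 atm) above the separated molecules at ωB97M-V/def2-TZVP//B3LYP-D3(BJ)/def2-SVP in the gas phase. The standard state is then changed, and the harmonic route reaches a barrier that comes to 36.9 kcal/mol in free energy (harmonic, 1 M) above the separated molecules at ωB97M-V/def2-TZVP//B3LYP-D3(BJ)/def2-SVP in the gas phase. With the low modes treated apart, the same change leads to a barrier that comes to 37.4 kcal/mol in free energy (low modes after Grimme, 1 M) above the separated molecules at ωB97M-V/def2-TZVP//B3LYP-D3(BJ)/def2-SVP in the gas phase.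

The level of theory is the remaining question. Keeping the structures of the saddle point and of the minima on both sides as B3LYP-D3(BJ)/def2-SVP gave them, the barrier in electronic energy above the separated molecules in the gas phase is 19.9 kcal/mol at B3LYP-D3(BJ)/def2-SVP, 26.3 kcal/mol at M06-2X/6-311+G(d,p), 27.2 kcal/mol at M06-2X/def2-TZVP, 26.7 kcal/mol at ωB97X-D/def2-TZVP and 24.8 kcal/mol at ωB97M-V/def2-TZVP. Taken one at a time, set against B3LYP-D3(BJ)/def2-SVP, M06-2X/6-311+G(d,p)//B3LYP-D3(BJ)/def2-SVP raises the barrier, counted from the separated molecules, by 6.4 kcal/mol; both barriers are in electronic energy in the gas phase. Likewise, set against B3LYP-D3(BJ)/def2-SVP, M06-2X/def2-TZVP//B3LYP-D3(BJ)/def2-SVP raises the barrier, counted from the separated molecules, by 7.3 kcal/mol; both barriers are in electronic energy in the gas phase. In the same way, set against B3LYP-D3(BJ)/def2-SVP, ωB97X-D/def2-TZVP//B3LYP-D3(BJ)/def2-SVP raises the barrier, counted from the separated molecules, by 6.8 kcal/mol; both barriers are in electronic energy in the gas phase.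

The step has a reaction energy that comes to -17.2 kcal/mol in electronic energy between the minima at the two ends of the path at ωB97M-V/def2-TZVP//B3LYP-D3(BJ)/def2-SVP in the gas phase. It also shows a reaction energy that comes to -5.2 kcal/mol in electronic energy between the minima at the two ends of the path at B3LYP-D3(BJ)/def2-SVP in the gas phase.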